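I read the groups on the reacting atoms off the drawing: `COC(=O)[N-:4]/[N+:1](C)=[N:6]/C.N#CC[CH:2]=[CH2:3]>>COC(=O)[N:4]1[N:1](C)[N:6](C)[CH2:3][C@H:2]1CC#N`. The ester group sits on N4, and N4 carries the formal negative charge. N1, in the middle, carries a methyl group and the formal positive charge. N6 carries a methyl group too. On the alkene, C2 bears the cyanomethyl group, and C3 is a methylene end.

As drawn, from left to right, this step is a 1,3-dipolar cycloaddition of an azimine to an alkene.

I commit to the bonds. N6-C3 forms. N4-C2 forms. N6-N1 drops to a single bond, and C3-C2 drops to a single bond. The product ring has five members, three nitrogens and two carbons.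

What should the structures say before any number? The forecaster reasoned that the ester group on N4 would spread the negative charge and raise the barrier. It thought the cyanomethyl group on C2 would be only weakly withdrawing. The forecaster concluded that both partners would lack strong activation. One would expect a clearly exothermic step, with two pi bonds traded for two sigma bonds. The forecaster argued that neutralising the dipole should add to the driving force. It reasoned that lone-pair repulsion among three adjacent nitrogens would moderate that driving force.

Before I count, I fix the convention: barriers are counted from the separated molecules; unless something else is named they are given in electronic energy, in the gas phase, at ωB97M-V/def2-TZVP//B3LYP-D3(BJ)/def2-SVP. I start from the bare climb. The calculation gives a 10.0 kcal/mol barrier in electronic energy above the separated molecules at ωB97M-V/def2-TZVP//B3LYP-D3(BJ)/def2-SVP in the gas phase. The blind forecast of 23.0 kcal/mol for the barrier in electronic energy above the separated molecules at ωB97M-V/def2-TZVP//B3LYP-D3(BJ)/def2-SVP in the gas phase was 13.0 kcal/mol too high.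

I move to the next kind of energy and write down an 11.9 kcal/mol barrier in electronic energy with zero-point energy above the separated molecules at ωB97M-V/def2-TZVP//B3LYP-D3(BJ)/def2-SVP in the gas phase. The enthalpy of activation is the heat content of the saddle point minus that of the starting state, with zero-point and thermal energy included. For that quantity I note an 11.0 kcal/mol barrier in enthalpy above the separated molecules at ωB97M-V/def2-TZVP//B3LYP-D3(BJ)/def2-SVP in the gas phase. Free energy comes next, and I have a 25.8 kcal/mol barrier in free energy (harmonic, 1 atm) above the separated molecules at ωB97M-V/def2-TZVP//B3LYP-D3(BJ)/def2-SVP in the gas phase. The low modes are my next stop, and I land on a 26.1 kcal/mol barrier in free energy (low modes after Grimme, 1 atm) above the separated molecules at ωB97M-V/def2-TZVP//B3LYP-D3(BJ)/def2-SVP in the gas phase. The standard state is the remaining switch. There I note a 23.9 kcal/mol barrier in free energy (harmonic, 1 M) above the separated molecules at ωB97M-V/def2-TZVP//B3LYP-D3(BJ)/def2-SVP in the gas phase and a 24.2 kcal/mol barrier in free energy (low modes after Grimme, 1 M) above the separated molecules at ωB97M-V/def2-TZVP//B3LYP-D3(BJ)/def2-SVP in the gas phase.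

Now the starting point. The two partners can sit in a complex, and I can count from there. That zero gives a 20.0 kcal/mol barrier in electronic energy above the complex of the two partners at ωB97M-V/def2-TZVP//B3LYP-D3(BJ)/def2-SVP in the gas phase. From that same zero I also hold a 19.6 kcal/mol barrier in enthalpy above the complex of the two partners at ωB97M-V/def2-TZVP//B3LYP-D3(BJ)/def2-SVP in the gas phase. For free energy I write a 22.8 kcal/mol barrier in free energy (low modes after Grimme, 1 atm) above the complex of the two partners at ωB97M-V/def2-TZVP//B3LYP-D3(BJ)/def2-SVP in the gas phase.

Now, where does the step lead? The step has a -48.4 kcal/mol reaction energy in electronic energy between the separate, relaxed molecules of the two sides at ωB97M-V/def2-TZVP//B3LYP-D3(BJ)/def2-SVP in the gas phase. The blind forecast of -26.0 kcal/mol for the reaction energy in electronic energy between the separate, relaxed molecules of the two sides at ωB97M-V/def2-TZVP//B3LYP-D3(BJ)/def2-SVP in the gas phase was 22.4 kcal/mol too high. The path has a -34.5 kcal/mol reaction energy in electronic energy between the minima at the two ends of the path at ωB97M-V/def2-TZVP//B3LYP-D3(BJ)/def2-SVP in the gas phase. It also has a -30.1 kcal/mol reaction energy in electronic energy between the minima at the two ends of the path at B3LYP-D3(BJ)/def2-SVP in the gas phase.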